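Both reactants are drawn as the same bicycle: `C[C:6]1=[CH:1][C:7]2(C(C)(C)C)O[N:9]12` carries a tert-butyl group on C7, and `C=C[C:7]12[CH:1]=[C:6](C)[N:9]1O2` carries a vinyl group on that same atom. In each, C7 is bonded to the ring oxygen, to N9 and to C1, while C6 bears a methyl group and C1 a hydrogen. The C7-N9 bond is shared by a three-membered ring, closed through the oxygen, and a four-membered ring, closed through C6 and C1. That shared bond breaks in the step, and a five-membered ring remains. The varied group therefore stands directly on an atom that loses a bond. Nothing else differs between the two reactants.

From the structures the forecaster reasoned that C7 would turn trigonal as C7-N9 stretches. It expected C7 to begin conjugating with the double bond between C1 and C6. A vinyl group on C7 should delocalize that developing unsaturation through its own double bond, and it should gain nothing of the kind in the reactant. The forecaster thought that a tert-butyl group could not conjugate at all. The forecaster judged that this group would act through its size alone, and it expected that effect to weigh less than the vinyl conjugation. The forecaster concluded that the vinyl member would have the lower barrier, and it guessed a figure for the gap.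

Energies are given in electronic energy at ωB97M-V/def2-TZVP//B3LYP-D3(BJ)/def2-SVP in the gas phase, unless something else is named, and a barrier is counted from the minimum at the reactant end of the path. On the ordering of the two members, the blind forecast that the vinyl member would have the lower barrier holds: the barrier in electronic energy above the minimum at the reactant end of the path at ωB97M-V/def2-TZVP//B3LYP-D3(BJ)/def2-SVP in the gas phase for the vinyl member, 22.7 kcal/mol, is lower than that for the tert-butyl member, 24.9 kcal/mol. The blind forecast of 2.0 kcal/mol for the gap by which the vinyl member would lie below the other, both barriers taken in electronic energy above the minimum at the reactant end of the path at ωB97M-V/def2-TZVP//B3LYP-D3(BJ)/def2-SVP in the gas phase, came out 0.2 kcal/mol too small, which counts as a hit. Taken from one member to the other, the barrier in electronic energy above the minimum at the reactant end of the path at ωB97M-V/def2-TZVP//B3LYP-D3(BJ)/def2-SVP in the gas phase of the tert-butyl member lies 2.2 kcal/mol above that of the vinyl member.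

Each transition state can now be examined. By bond order is meant the Wiberg bond order in the IAO basis, by charge the IAO charge, at B3LYP-D3(BJ)/def2-SVP. The bond to ask about is C7-N9, the one that breaks, with N9 at one end of it. For this bond and its nitrogen end, the two members are about the same in the C7-N9 distance and the charge on N9, all at the transition state. The atom that bears the varied group is C7 itself, and there the charge on C7 at the transition state of the vinyl member, 0.41 e, is more negative than that at the transition state of the tert-butyl member, 0.44 e. As for the place of the saddle point along the path, the transition state is late in both members. Where the step ends, the reaction energy in electronic energy between the minima at the two ends of the path at ωB97M-V/def2-TZVP//B3LYP-D3(BJ)/def2-SVP in the gas phase for the vinyl member, -69.0 kcal/mol, is lower than that for the tert-butyl member, -67.3 kcal/mol.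

A second pair of barriers comes from the method used for the geometries. The vinyl member there shows a barrier for the vinyl member of 20.4 kcal/mol in electronic energy above the minimum at the reactant end of the path at B3LYP-D3(BJ)/def2-SVP in the gas phase. The tert-butyl member shows a barrier for the tert-butyl member of 23.9 kcal/mol in electronic energy above the minimum at the reactant end of the path at B3LYP-D3(BJ)/def2-SVP in the gas phase.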